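What barrier does the calculation give for adding dihydrogen across the nitrogen-carbon double bond of this isocyanate, and how far does that number differ from level to level?

Start from the drawn structures, `[H][H].[H]/N=C(\N)[N:4]=[C:6]=O>>[H]/N=C(\N)[NH:4][CH:6]=O`. N4 is bonded to a carbon that bears an imino group and an amino group. C6 stands between N4 and the oxygen, doubly bonded to both. The other molecule is dihydrogen, Ha bonded to Hb, with no group on either atom. On the product side Ha stands on N4 and Hb on C6, so C6 has become a formyl carbon that keeps its oxygen. Reading across the arrow, C6-Hb forms, N4-Ha forms, Ha-Hb breaks and N4-C6 drops to a single bond, all in the same step. The imino and amino groups stay as drawn. At the saddle point the reacting atoms N4, C6, Hb and Ha form a ring of four atoms.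

That saddle point and the minima on both sides were optimised at B3LYP-D3(BJ)/def2-SVP in the gas phase. Every other level named below is a single point on those geometries. Two questions are open. Which way does the barrier shift on leaving the geometry's own level, and by how much? What value does it take at each level?

Unless something else is named, an energy here is an electronic energy at B3LYP-D3(BJ)/def2-SVP in the gas phase, and a barrier is counted from the separated molecules.

The first change keeps the basis set: going from B3LYP-D3(BJ)/def2-SVP to B3LYP/def2-SVP//B3LYP-D3(BJ)/def2-SVP, in electronic energy in the gas phase, raises the barrier, counted from the separated molecules, by 1.9 kcal/mol. Two levels remain, and each carries a different functional and a different basis set. Going from B3LYP-D3(BJ)/def2-SVP to M06-2X/def2-TZVP//B3LYP-D3(BJ)/def2-SVP, in electronic energy in the gas phase, raises the barrier, counted from the separated molecules, by 4.4 kcal/mol. For the last of them, going from B3LYP-D3(BJ)/def2-SVP to ωB97M-V/def2-TZVP//B3LYP-D3(BJ)/def2-SVP, in electronic energy in the gas phase, raises the barrier, counted from the separated molecules, by 2.4 kcal/mol.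

Now the barriers themselves, in the same order of levels. The addition of dihydrogen to the isocyanate faces a barrier in electronic energy above the separated molecules at B3LYP-D3(BJ)/def2-SVP in the gas phase that comes to 58.7 kcal/mol. Next comes a barrier in electronic energy above the separated molecules at B3LYP/def2-SVP//B3LYP-D3(BJ)/def2-SVP in the gas phase that comes to 60.6 kcal/mol. The same saddle point then carries a barrier in electronic energy above the separated molecules at M06-2X/def2-TZVP//B3LYP-D3(BJ)/def2-SVP in the gas phase that comes to 63.1 kcal/mol. The series closes with a barrier in electronic energy above the separated molecules at ωB97M-V/def2-TZVP//B3LYP-D3(BJ)/def2-SVP in the gas phase that comes to 61.1 kcal/mol.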